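`C[C@H:2]1[CH:8]=[CH:6][CH2:1][N:7]=[N:9]1>>C/[CH:2]=[CH:8]/[CH:6]=[CH2:1].[N:7]#[N:9]`

`c1cc([C@@H:2]2[CH:8]=[CH:6][CH2:1][N:7]=[N:9]2)ccn1>>c1cc(/[CH:2]=[CH:8]/[CH:6]=[CH2:1])ccn1.[N:9]#[N:7]`

Read from left to right, both reactions drawn here are of one class: each is a retro-Diels-Alder loss of dinitrogen from a 3,6-dihydropyridazine to a diene.

What stays the same in the methyl member and the 4-pyridyl member is the core of the reactant: a six-membered ring of four carbons and two adjacent nitrogens, with one carbon-carbon double bond and one nitrogen-nitrogen double bond. Going round the ring, the atoms are C2, C8, C6, C1, N7 and N9, and N9 closes back onto C2. C8-C6 is the carbon-carbon double bond, N7-N9 is the nitrogen-nitrogen double bond, and C1 is a methylene carbon. In both reactions two bonds break, C2-N9 and C1-N7, and no bond forms between atoms that were not already joined. Within the remaining framework, C8-C6 drops to a single bond, C2-C8 rises to a double bond, C6-C1 rises to a double bond, and N7-N9 becomes a triple bond. The one group that is changed stands on C2: a methyl group in the methyl member, and in the 4-pyridyl member a pyridine ring joined through the carbon opposite its nitrogen. C2 is itself a reacting atom, the carbon whose bond to N9 breaks. The products are dinitrogen, from N7 and N9, and an open-chain diene running C2, C8, C6, C1, with the group still on C2 and a methylene end at C1.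

Which barrier is the lower is said only for gaps over 1.0 kcal/mol; the kind of energy and the medium stay the same throughout: electronic energy, in the gas phase; each structure is the one optimised at B3LYP-D3(BJ)/def2-SVP, whatever the level of its energy; either member's barrier starts from the reactant at its lowest located minimum.

At B3LYP-D3(BJ)/def2-SVP one finds a barrier of 8.4 kcal/mol for the methyl member and of 5.9 kcal/mol for the 4-pyridyl member; the gap is 2.5 kcal/mol, and the lower barrier is the 4-pyridyl member's.

The barriers at B3LYP-D3(BJ)/def2-TZVP are 6.9 kcal/mol for the methyl member and 4.1 kcal/mol for the 4-pyridyl member; between the two lies a gap of 2.8 kcal/mol, the 4-pyridyl member being the lower.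

Set against B3LYP-D3(BJ)/def2-SVP, B3LYP-D3(BJ)/def2-TZVP moves the methyl member's barrier by -1.5 kcal/mol and the 4-pyridyl member's by -1.8 kcal/mol; with its sign, as the 4-pyridyl member's barrier less the methyl member's, the gap reads -2.5 kcal/mol and then -2.8 kcal/mol: a move of 0.3 kcal/mol.

With 315 pairs of 253 reactions of this class counted, a barrier's move has a median size of 1.6 kcal/mol, a gap's move one of 0.3 kcal/mol, and eight of ten gaps move by no more than 0.7 kcal/mol; counted over the 144 pairs whose gap is called at B3LYP-D3(BJ)/def2-SVP: the same order at B3LYP-D3(BJ)/def2-TZVP in 123, the other order in none, too close to call in 21; the count takes in this pair too.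

Where a further pair of the class comes in, the gap at B3LYP-D3(BJ)/def2-TZVP is estimated as the gap at B3LYP-D3(BJ)/def2-SVP, plus or minus 0.7 kcal/mol in eight cases of ten; against a gap's 0.3 kcal/mol, a barrier's own median move is 1.6 kcal/mol: twice as much or more; the 0.7 kcal/mol comes from the spread of the gaps' moves and says nothing of the error of either level.

For this pair the gap's move is 0.3 kcal/mol: within the 0.7 kcal/mol that covers eight cases of ten; the pair's order holds: the 4-pyridyl member has the lower barrier at B3LYP-D3(BJ)/def2-SVP and at B3LYP-D3(BJ)/def2-TZVP.

How often such an estimate holds was counted on some computed cases of the class; for further cases it may hold less often.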